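I look at the drawing: `CO[C:4]([CH:5]=[CH2:9])=[CH2:8].C/[CH:3]=[CH:1]/C=O>>CO[C:4]1=[CH:5][CH2:9][C@H:1](C=O)[C@@H:3](C)[CH2:8]1`. The methoxy group sits on C4, next to the methylene end C8. The formyl group sits on C1, and a methyl group sits on C3. C9-C1 and C8-C3 are new bonds, and they close a ring of six atoms in the product. C1-C3, C4-C8 and C5-C9 drop to single bonds, and C5-C4 rises to a double bond. The step drawn here, read from left to right, is a Diels-Alder reaction. The saddle point I follow is endo, with the formyl group s-cis to the reacting C1-C3 double bond.

How high should it lie? The forecaster reasoned that the methoxy group would make the diene a good donor. It reasoned that the aldehyde would pull density out of the dienophile. The forecaster expected a barrier noticeably lower than for an unactivated cycloaddition. It thought the methyl group on C3 would add to that barrier. And how far down should the product lie? The forecaster argued that turning two pi bonds into two sigma bonds should be strongly exothermic. It expected the lost conjugation of the aldehyde and of the diene to work against that.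

I need a number now, so I fix the terms. The level is ωB97M-V/def2-TZVP//B3LYP-D3(BJ)/def2-SVP in the gas phase, the energies are given in electronic energy and a barrier is counted from the separated molecules, unless something else is named. The calculation gives a barrier that comes to 17.4 kcal/mol above the separated molecules, in electronic energy at ωB97M-V/def2-TZVP//B3LYP-D3(BJ)/def2-SVP in the gas phase. The blind forecast of 16.5 kcal/mol for the barrier in electronic energy above the separated molecules at ωB97M-V/def2-TZVP//B3LYP-D3(BJ)/def2-SVP in the gas phase was 0.9 kcal/mol too low, which counts as a hit.

That is the bare electronic energy, and I go on from it one kind at a time. Zero-point energy comes next, and I write down a barrier that comes to 19.4 kcal/mol above the separated molecules, in electronic energy with zero-point energy at ωB97M-V/def2-TZVP//B3LYP-D3(BJ)/def2-SVP in the gas phase. For enthalpy I note a barrier that comes to 18.4 kcal/mol above the separated molecules, in enthalpy at ωB97M-V/def2-TZVP//B3LYP-D3(BJ)/def2-SVP in the gas phase. Free energy is the next kind, and here the saddle point stands at a barrier that comes to 33.1 kcal/mol above the separated molecules, in free energy (harmonic, 1 atm) at ωB97M-V/def2-TZVP//B3LYP-D3(BJ)/def2-SVP in the gas phase.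

In the treatment after Grimme, each vibration's entropy lies between that of a harmonic oscillator and that of a free rotor, the softer vibration standing closer to the rotor, while zero-point energy and enthalpy stay harmonic. That treatment yields a barrier that comes to 33.3 kcal/mol above the separated molecules, in free energy (low modes after Grimme, 1 atm) at ωB97M-V/def2-TZVP//B3LYP-D3(BJ)/def2-SVP in the gas phase.

The standard state is my last change of kind. The harmonic treatment now has a barrier that comes to 31.2 kcal/mol above the separated molecules, in free energy (harmonic, 1 M) at ωB97M-V/def2-TZVP//B3LYP-D3(BJ)/def2-SVP in the gas phase. With the low modes after Grimme I get a barrier that comes to 31.4 kcal/mol above the separated molecules, in free energy (low modes after Grimme, 1 M) at ωB97M-V/def2-TZVP//B3LYP-D3(BJ)/def2-SVP in the gas phase.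

I return to electronic energy and keep the geometries. Keeping the structures of the saddle point and of the minima on both sides as B3LYP-D3(BJ)/def2-SVP gave them, the barrier in electronic energy above the separated molecules in the gas phase is 9.0 kcal/mol at B3LYP-D3(BJ)/def2-SVP, 11.9 kcal/mol at PBE0-D3(BJ)/def2-TZVP, 16.1 kcal/mol at ωB97X-D/6-311+G(d,p) and 17.4 kcal/mol at ωB97M-V/def2-TZVP. I compare each against the geometry's own method. Going from B3LYP-D3(BJ)/def2-SVP to PBE0-D3(BJ)/def2-TZVP//B3LYP-D3(BJ)/def2-SVP, in electronic energy in the gas phase, raises the barrier, counted from the separated molecules, by 2.9 kcal/mol. Then, going from B3LYP-D3(BJ)/def2-SVP to ωB97X-D/6-311+G(d,p)//B3LYP-D3(BJ)/def2-SVP, in electronic energy in the gas phase, raises the barrier, counted from the separated molecules, by 7.1 kcal/mol.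

Solvent comes last. At B3LYP-D3(BJ)/def2-SVP, in electronic energy, a conductor-like polarizable continuum model of toluene in place of the gas phase moves the barrier, counted from the separated molecules, by 0.9 kcal/mol: the two values count as about the same. Next, at B3LYP-D3(BJ)/def2-SVP, in electronic energy, the SMD (solvation model based on density) continuum model of toluene in place of the gas phase raises the barrier, counted from the separated molecules, by 1.4 kcal/mol. Then, at B3LYP-D3(BJ)/def2-SVP, in electronic energy, a conductor-like polarizable continuum model of acetonitrile in place of the gas phase raises the barrier, counted from the separated molecules, by 1.6 kcal/mol. Finally, at B3LYP-D3(BJ)/def2-SVP, in electronic energy, the SMD (solvation model based on density) continuum model of acetonitrile in place of the gas phase raises the barrier, counted from the separated molecules, by 1.7 kcal/mol.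

The step leads to `COC1=CC[C@H](C=O)[C@@H](C)C1`. The geometry's own method gives a reaction energy of -38.0 kcal/mol between the minima at the two ends of the path, in electronic energy at B3LYP-D3(BJ)/def2-SVP in the gas phase. The path has a reaction energy of -41.7 kcal/mol between the minima at the two ends of the path, in electronic energy at ωB97M-V/def2-TZVP//B3LYP-D3(BJ)/def2-SVP in the gas phase. The two sides show a reaction energy of -41.9 kcal/mol between the separate, relaxed molecules of the two sides, in electronic energy at ωB97M-V/def2-TZVP//B3LYP-D3(BJ)/def2-SVP in the gas phase. The blind forecast of -38.0 kcal/mol for the reaction energy in electronic energy between the separate, relaxed molecules of the two sides at ωB97M-V/def2-TZVP//B3LYP-D3(BJ)/def2-SVP in the gas phase was 3.9 kcal/mol too high.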